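`c1ccccc1N1CCN([CH2:2][C:6](=[O:1])[NH:3][c:7]2[n:4]cc(C)s2)CC1`

Next to the moving part sit, on the carbon side, the carbonyl oxygen O1 and the methylene C2 that leads on to the piperazine, and on the nitrogen side H3 and the thiazole carbon C7.

`c1ccccc1N1CCN([CH2:2][C:6](=[O:1])[NH:3][c:7]2[n:4]cc(C)s2)CC1`

Reading the drawing, the bond to follow is C6-N3, with the thiazole ring and the phenyl piperazine tail as passengers. The step is a turn about the bond from carbon to nitrogen in an N-aryl amide. At the outset H3 stands on the side of O1, and at the finish C7 does. Behind both energies and geometries stands a neural network potential named OrbMol v2.

The forecaster saw the drawing, the kind of step and a note on the starting form, and no number. It read the start as the unusual form of this secondary amide, with H3 on the O1 side and the thiazole carbon C7 pushed against the methylene C2, and it took the end, with C7 beside O1 and H3 beside the methylene, as the ordinary form, so it expected a downhill run. It reasoned that the end form relieved the crowding between the ring and C2, let the ring sulfur sit near O1 in an attractive contact with the ring coplanar with the amide, and put H3 within reach of the piperazine nitrogen on C2 for a weak hydrogen-bonded contact, and it added these gains to what a plain secondary amide wins from the same change. For the barrier it began on the ordinary side: the electron-poor thiazole competed for the lone pair on N3 and weakened the double-bond character of C6-N3, and the gas phase gave the polar ground form no help, so the climb looked lower than for a simple alkyl amide. Starting from the higher form then took off the reaction energy. At the saddle point it pictured the lone pair on N3 turned away from the carbonyl, with C6-N3 losing its partial double bond and stretching toward a single-bond length.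

Now the calculation, energies first. Values are gas-phase electronic energy, counted from the starting form, unless noted. The path crosses a saddle point 12.5 kcal/mol above the start in electronic energy, along with a free energy barrier of 11.9 kcal/mol at 298 K and one atmosphere (Grimme's treatment of low modes). The path started from a single starting conformer. On the barrier in electronic energy the forecaster said 12.0 kcal/mol, which is 0.5 kcal/mol too low. The step ends 4.8 kcal/mol below its start in electronic energy. The guess of -6.5 kcal/mol for the end minus the start in electronic energy lay 1.7 kcal/mol too low. That leaves 17.3 kcal/mol in electronic energy for the reverse step. The free energy of the step at 298 K comes to -4.9 kcal/mol. OrbMol v2 approximates ωB97M-V in def2-TZVPD.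

Next comes the geometry, beginning with the bond itself. C6-N3 measures 1.45 Å at the top, against 1.38 Å at the outset and 1.37 Å at the finish. The guess for the axis at the transition state, 1.44 Å, lay 0.01 Å too short. Then the atoms around N3 get their turn. The total of the bond angles around N3 goes from 360° at the outset to about 340° at the top and to 360° at the finish. The dihedral angle O1-C6-N3-H3 reads 68° at the top, against about 5° at the outset and about 180° at the finish, and at the outset the dihedral angle O1-C6-N3-C7 is about 175°, at the top -61°, at the finish about 0°. At the top both groups on N3 lean toward O1, one on each face of the carbonyl plane. The thiazole ring hangs off N3 through C7. A turn about C7-N3 comes with the motion, and the tilt about C7-N3, counted from flat, is about 10° at the outset, about 35° at the top and about 0° at the finish. On the carbon side, at the outset C6-O1 is 1.21 Å, at the top 1.20 Å, at the finish 1.21 Å, and C6-C2 runs from 1.53 Å through 1.52 Å at the top to 1.53 Å. Only one of the two ways over the top was computed.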